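The bonds to be made and broken are read from the labelled reaction `FC(F)(F)[C:8]1=[C:1](Cl)[C@H:7]2CC[C@@H:6]1[C:3]2=[O:5]>>[O+:5]#[C-:3].FC(F)(F)[C:8]1=[CH:6]CC[CH:7]=[C:1]1Cl`. The step drawn here, read from left to right, is a cheletropic loss of carbon monoxide from a cyclic ketone to a diene. Two bonds break, C7-C3 and C6-C3, and both end at the carbonyl carbon C3, which leaves with O5 as `[C-:3]#[O+:5]`. The C3-O5 bond is drawn double in the ketone and triple in that product. In the reactant `[O:5]=[C:3]1[C@H:6]2CC[C@@H:7]1[C:1](Cl)=[C:8]2C(F)(F)F`, C3 is a one-carbon bridge between C7 and C6, which each carry one hydrogen and are joined through two methylene carbons on one side and through C1 and C8 on the other. C1 is the neighbour of C7, and C8 the neighbour of C6. The carbon-carbon double bond of the ketone is C1-C8, with chlorine on C1 and the trifluoromethyl group on C8. In the diene `FC(F)(F)[C:8]1=[CH:6]CC[CH:7]=[C:1]1Cl`, C7-C1 rises to a double bond, C8-C6 rises to a double bond, and C1-C8 drops to a single bond. A solvent model enters by single points alone, on the geometries optimised in the gas phase; every barrier is taken from the reactant at its lowest located minimum; every barrier here is an electronic energy at B3LYP-D3(BJ)/def2-SVP. The barrier of this step is 34.5 kcal/mol in the gas phase, 35.4 kcal/mol in a conductor-like polarizable continuum model of acetonitrile: a change of +0.9 kcal/mol. Looking at all 453 counted steps of this class, this change of medium moves the barrier by +1.9 kcal/mol in the median; +1.0 kcal/mol to +2.4 kcal/mol covers eight of ten steps; this step is one of the counted; it lies below that span. If a further step of this class is in question, add 1.9 kcal/mol to its barrier in the gas phase to estimate the one in the conductor-like model of acetonitrile; that estimate has a margin of 0.9 kcal/mol (so far does the span reach from its median); the margin tells how well the one medium's barrier can stand in for the other's, nothing on the continuum model's accuracy. Taking this step as the case, 34.5 kcal/mol plus 1.9 kcal/mol is 36.4 kcal/mol; in the conductor-like model of acetonitrile the calculation finds 35.4 kcal/mol; the gap, 1.0 kcal/mol, lies outside the margin; with nothing added the gap would be 0.9 kcal/mol: on this step the rule does worse than leaving the barrier as it is.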